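The bonds to make and break are read from the reaction as drawn, `O=C[C:4](=O)[C:1]#[N:2]>>O=C[C:4](=O)[N+:2]#[C-:1]`: C4-N2 is the bond to make, C4-C1 the bond to break. A class here gathers steps in which the same bonds change; in this step a carbon-nitrogen bond forms and a carbon-carbon bond breaks; its fellow members are steps that start from one molecule, from two public data sets, recomputed here. Of a structure only the changing bonds, and which of them have an atom in common, decide on membership; 10 non-hydrogen atoms is the largest member's size.

What is the starting molecule? It is `[N:2]#[C:1][C:4](=O)C=O`, with six non-hydrogen atoms and one hydrogen, and that hydrogen stands on the carbon of the formyl group. The formyl group is joined by a single carbon-carbon bond to the carbonyl group of C4.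

What stands on the reacting atoms at the start? C4 is a carbonyl carbon. It bears a doubly bonded oxygen, the formyl group and C1. C1 is the carbon of the cyano group, held to C4 by a single bond and to N2 by a triple bond. N2 is the terminal atom of that group, bonded to C1 alone and drawn with no charge.

What has to happen among these three atoms? The cyano group is reattached through its other end: C4 gives up C1 as its neighbour and takes N2 in its place. At the saddle point C4, C1 and N2 form a ring of three atoms.

What is new in the product, `[C-:1]#[N+:2][C:4](=O)C=O`? It has an isocyano group on C4. N2 is bonded to C4 and to C1 and carries a formal positive charge. C1 is now the terminal atom and carries a formal negative charge.

Measured from the minimum at the reactant end of the path, the two barriers share one level, B3LYP-D3(BJ)/def2-SVP, which also gave geometries and harmonic frequencies; the gas counts as ideal, 1 atm, 298.15 K; in this class one molecule passes through the saddle point. A Gibbs free energy of activation adds to the electronic barrier the changes in zero-point energy, thermal enthalpy and, times minus the temperature, entropy. For this step the calculation gives 48.5 kcal/mol in electronic energy and 46.8 kcal/mol in free energy: its correction is -1.7 kcal/mol. The class is counted over 250 steps: their median correction is -2.0 kcal/mol, and four in five of them fall between -3.3 kcal/mol and -1.3 kcal/mol; the step told here lies inside that range. Taking 2.0 kcal/mol off the electronic barrier of each of these steps gave the one in free energy to within 1.3 kcal/mol in at least four cases in five: the margin to keep. The rule's answer for this step is 46.5 kcal/mol, the calculated barrier 46.8 kcal/mol; they part by 0.3 kcal/mol: inside the margin.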